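The structures of `Cc1cc(C2CC2)c[c:1]([N:9]=[N+:3]=[N-:4])[n:7]1>>Cc1cc(C2CC2)c[c:1]2[n:9][n:3][n:4][n:7]12` place the azide chain N9, N3 and N4 on C1, with the ring nitrogen N7 as the neighbour of C1. On its other side N7 is bonded to the ring carbon that carries a methyl group. A cyclopropyl group stands on the ring carbon opposite N7. The reactant has one six-membered ring with a single nitrogen in it. The product keeps that ring and has a five-membered ring of four nitrogens and one carbon fused to it. As drawn, the bond that forms is N7-N4.

The step drawn here, read from left to right, is an azide-tetrazole ring closure.

From the structures one would expect the barrier to depend mainly on the cost of bending the azide group and of bringing the lone pair of N7 into range. The forecaster reasoned that the methyl and cyclopropyl groups should release electrons and make N7 a better nucleophile. It expected this to take something off the barrier. It also expected the methyl group to stand in the way of the incoming N4. The forecaster judged that these two effects would roughly cancel. For the reaction energy, the forecaster reasoned that the second ring and the new sigma bond would have to pay for the lost delocalization of the azide group and for pressing the nitrogen chain into a five-membered ring. It expected the methyl group beside N7 to cost the closed form a little, and it still expected an exothermic closure.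

One convention governs what follows: unless something else is named, an energy here is an electronic energy at ωB97M-V/def2-TZVP on geometries from B3LYP-D3(BJ)/def2-SVP in the gas phase and a barrier is counted from the minimum at the reactant end of the path. The calculation assigns this closure a barrier of 19.3 kcal/mol at ωB97M-V/def2-TZVP//B3LYP-D3(BJ)/def2-SVP in the gas phase, in electronic energy, above the minimum at the reactant end of the path. The blind forecast of 22.0 kcal/mol for the barrier in electronic energy above the minimum at the reactant end of the path at ωB97M-V/def2-TZVP//B3LYP-D3(BJ)/def2-SVP in the gas phase came out 2.7 kcal/mol too high.

The same saddle point can be quoted in other kinds of energy. With zero-point energy included, the closure shows a barrier of 18.9 kcal/mol at ωB97M-V/def2-TZVP//B3LYP-D3(BJ)/def2-SVP in the gas phase, in electronic energy with zero-point energy, above the minimum at the reactant end of the path. The enthalpy of activation is the difference in enthalpy between the saddle point and the reactant minimum, that is, the electronic difference with zero-point and thermal terms added. For this quantity the calculation reports a barrier of 18.3 kcal/mol at ωB97M-V/def2-TZVP//B3LYP-D3(BJ)/def2-SVP in the gas phase, in enthalpy, above the minimum at the reactant end of the path. The barrier, counted from the minimum at the reactant end of the path, moves by 1.0 kcal/mol when enthalpy takes the place of electronic energy at B3LYP-D3(BJ)/def2-SVP in the gas phase: the two values count as about the same.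

Free energy comes next, and the harmonic treatment yields a barrier of 19.9 kcal/mol at ωB97M-V/def2-TZVP//B3LYP-D3(BJ)/def2-SVP in the gas phase, in free energy (harmonic, 1 atm), above the minimum at the reactant end of the path. Moving the standard state brings a barrier of 19.9 kcal/mol at ωB97M-V/def2-TZVP//B3LYP-D3(BJ)/def2-SVP in the gas phase, in free energy (harmonic, 1 M), above the minimum at the reactant end of the path. A separate treatment of the low modes gives a barrier of 19.6 kcal/mol at ωB97M-V/def2-TZVP//B3LYP-D3(BJ)/def2-SVP in the gas phase, in free energy (low modes after Grimme, 1 atm), above the minimum at the reactant end of the path. With that treatment at the other standard state, the closure stands at a barrier of 19.6 kcal/mol at ωB97M-V/def2-TZVP//B3LYP-D3(BJ)/def2-SVP in the gas phase, in free energy (low modes after Grimme, 1 M), above the minimum at the reactant end of the path. The barrier, counted from the minimum at the reactant end of the path, moves by 0.3 kcal/mol when free energy (low modes after Grimme, 1 M) takes the place of electronic energy at B3LYP-D3(BJ)/def2-SVP in the gas phase: the two values count as about the same.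

The step ends at the fused product. The closure has a -5.9 kcal/mol reaction energy at ωB97M-V/def2-TZVP//B3LYP-D3(BJ)/def2-SVP in the gas phase, in electronic energy, between the minima at the two ends of the path. The calculation behind the geometries records a -0.7 kcal/mol reaction energy at B3LYP-D3(BJ)/def2-SVP in the gas phase, in electronic energy, between the minima at the two ends of the path. For the closed form, the blind forecast of -3.0 kcal/mol for the reaction energy in electronic energy between the minima at the two ends of the path at ωB97M-V/def2-TZVP//B3LYP-D3(BJ)/def2-SVP in the gas phase came out 2.9 kcal/mol too high.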